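I start with the drawing: `CS/[CH:9]=[CH:1]/[CH:5]=[CH2:7].Clc1ccccc1[CH:6]=[O:2]>>CS[C@H:9]1[CH:1]=[CH:5][CH2:7][O:2][C@@H:6]1c1ccccc1Cl`. C9 carries the methylsulfanyl group. C7 is the methylene end of the chain. C6 is the aldehyde carbon, and it carries the chlorophenyl ring. O2 is its oxygen. Two bonds form: C9-C6 and C7-O2. C9-C1 drops to a single bond. C5-C7 drops to a single bond. C6-O2 drops to a single bond. C1-C5 rises to a double bond. The product ring holds six atoms: C9, C1, C5, C7, O2 and C6. The step drawn here, read from left to right, is a hetero-Diels-Alder reaction of a diene with a heterodienophile.

I commit to the geometry now. The saddle point and the minima on both sides were optimised at B3LYP-D3(BJ)/def2-SVP. Every other level is a single point on those geometries. At the saddle point the reacting atoms form a ring of six atoms, and the shape is exo. What does each other level do to the barrier? How high is the barrier at each level? And what is the reaction energy at each one?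

One note before the numbers: unless the sentence names something else, read every energy as electronic energy at B3LYP-D3(BJ)/def2-SVP in the gas phase and every barrier as measured from the separated molecules.

I take the shifts one at a time. I begin with the level on the same basis set. From B3LYP-D3(BJ)/def2-SVP to PBE0-D3(BJ)/def2-SVP//B3LYP-D3(BJ)/def2-SVP the barrier, counted from the separated molecules, falls by 1.8 kcal/mol; both barriers are in electronic energy in the gas phase. Now I change both functional and basis set. From B3LYP-D3(BJ)/def2-SVP to M06-2X/6-311+G(d,p)//B3LYP-D3(BJ)/def2-SVP the barrier, counted from the separated molecules, rises by 4.4 kcal/mol; both barriers are in electronic energy in the gas phase. Next I keep that basis set and take another functional. From B3LYP-D3(BJ)/def2-SVP to ωB97X-D/6-311+G(d,p)//B3LYP-D3(BJ)/def2-SVP the barrier, counted from the separated molecules, rises by 8.4 kcal/mol; both barriers are in electronic energy in the gas phase. Last I keep that functional and take another basis set. From B3LYP-D3(BJ)/def2-SVP to ωB97X-D/def2-TZVP//B3LYP-D3(BJ)/def2-SVP the barrier, counted from the separated molecules, rises by 10.2 kcal/mol; both barriers are in electronic energy in the gas phase.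

Now the barriers themselves, in the same order. My starting point is a 19.1 kcal/mol barrier at B3LYP-D3(BJ)/def2-SVP in the gas phase, in electronic energy, above the separated molecules. I write down a 17.3 kcal/mol barrier at PBE0-D3(BJ)/def2-SVP//B3LYP-D3(BJ)/def2-SVP in the gas phase, in electronic energy, above the separated molecules. Then comes a 23.5 kcal/mol barrier at M06-2X/6-311+G(d,p)//B3LYP-D3(BJ)/def2-SVP in the gas phase, in electronic energy, above the separated molecules. Next stands a 27.5 kcal/mol barrier at ωB97X-D/6-311+G(d,p)//B3LYP-D3(BJ)/def2-SVP in the gas phase, in electronic energy, above the separated molecules. I close this list with a 29.3 kcal/mol barrier at ωB97X-D/def2-TZVP//B3LYP-D3(BJ)/def2-SVP in the gas phase, in electronic energy, above the separated molecules.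

Now the two ends of the path. I go through the levels once again. I begin with a -22.4 kcal/mol reaction energy at B3LYP-D3(BJ)/def2-SVP in the gas phase, in electronic energy, between the separate, relaxed molecules of the two sides. The calculation then gives a -30.6 kcal/mol reaction energy at PBE0-D3(BJ)/def2-SVP//B3LYP-D3(BJ)/def2-SVP in the gas phase, in electronic energy, between the separate, relaxed molecules of the two sides. I note a -26.3 kcal/mol reaction energy at M06-2X/6-311+G(d,p)//B3LYP-D3(BJ)/def2-SVP in the gas phase, in electronic energy, between the separate, relaxed molecules of the two sides. Then I have a -23.6 kcal/mol reaction energy at ωB97X-D/6-311+G(d,p)//B3LYP-D3(BJ)/def2-SVP in the gas phase, in electronic energy, between the separate, relaxed molecules of the two sides. My final entry is a -21.3 kcal/mol reaction energy at ωB97X-D/def2-TZVP//B3LYP-D3(BJ)/def2-SVP in the gas phase, in electronic energy, between the separate, relaxed molecules of the two sides.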